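`Clc1ccccc1[C@@H:8]([O:3][CH:9]=[CH2:5])[CH:7]=[CH2:6]`

C5-C6 forms and O3-C8 breaks, in the same step. C9-O3 rises to a double bond, C8-C7 rises to a double bond, and C5-C9 and C7-C6 each drop to a single bond. The reaction, for the first of the two cases discussed here, is `Clc1ccccc1[C@@H:8]([O:3][CH:9]=[CH2:5])[CH:7]=[CH2:6]>>Clc1ccccc1/[CH:8]=[CH:7]\[CH2:6][CH2:5][CH:9]=[O:3]`. In each case the reacting atoms form a ring of six atoms at the transition state, a chair.

The two cases differ in one group, the one on C8. The reactants are `[CH2:5]=[CH:9][O:3][C@@H:8]([CH:7]=[CH2:6])c1ccccc1Cl`, the 2-chlorophenyl member, and `[CH2:5]=[CH:9][O:3][C@@H:8]([CH:7]=[CH2:6])c1ccncc1`, the 4-pyridyl member. C8 is itself a reacting atom: it loses its bond to O3, and its bond to C7 rises to a double bond. In the 2-chlorophenyl group the chlorine stands on the ring carbon next to the one bonded to C8. In the 4-pyridyl group the nitrogen occupies the ring position para to that carbon.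

Two questions are open. What does this exchange do to the barrier? And how do the breaking and the forming bond stand at each saddle point? As the convention for the energies, energies are given in electronic energy at ωB97M-V/def2-TZVP//B3LYP-D3(BJ)/def2-SVP in the gas phase, unless something else is named, and a barrier is counted from the reactant at its lowest located minimum. In the calculation, going from the 4-pyridyl member to the 2-chlorophenyl member raises the barrier in electronic energy above the reactant at its lowest located minimum at ωB97M-V/def2-TZVP//B3LYP-D3(BJ)/def2-SVP in the gas phase by 3.9 kcal/mol, from 32.1 kcal/mol to 36.0 kcal/mol.

For the progress of the bonds, by bond order is meant the Wiberg bond order in the IAO basis, by charge the IAO charge, at B3LYP-D3(BJ)/def2-SVP. The bond to ask about is O3-C8, which ends at the carbon carrying the group, and its partner is then C5-C6, at the other end of the chair. Computed for the chlorinated case, at the transition state of the 2-chlorophenyl member, C5-C6 is less advanced than O3-C8. Turning to the pyridyl case, at the transition state of the 4-pyridyl member, C5-C6 is less advanced than O3-C8.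

Where on the path between reactant and product do these saddle points stand? In the optimised structures, the transition state is central in both members. And what of the charges on the reacting atoms and the evenness of the bond changes? Here the two members are about the same in the mean share of their change in bond order that the two forming and breaking bonds have made, the charge on C5, the charge on O3, the charge on C8, the charge on C6 and the synchronicity, all at the transition state.

Each step ends in an open chain, `[O:3]=[CH:9][CH2:5][CH2:6]/[CH:7]=[CH:8]\c1ccccc1Cl` and `[O:3]=[CH:9][CH2:5][CH2:6]/[CH:7]=[CH:8]\c1ccncc1`, with a carbonyl at C9 and the group on the new double bond C8-C7. For the step as a whole, the calculation has it that the reaction energy in electronic energy between the separate, relaxed molecules of the two sides at ωB97M-V/def2-TZVP//B3LYP-D3(BJ)/def2-SVP in the gas phase for the 4-pyridyl member, -18.0 kcal/mol, and that for the 2-chlorophenyl member, -17.6 kcal/mol, are about the same. Turning to the method that supplied the geometries, the barrier in electronic energy above the reactant at its lowest located minimum at B3LYP-D3(BJ)/def2-SVP in the gas phase for the 4-pyridyl member, 25.8 kcal/mol, is lower than that for the 2-chlorophenyl member, 29.6 kcal/mol.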